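Bond ledger for `O=[C:8]1[CH:4]=[CH:2][C@:9]1(F)C1OCCO1>>O=[C:8]=[CH:4]/[CH:2]=[C:9](\F)C1OCCO1`: C8-C9 breaks and no bond forms. C8-C4 rises to a double bond. C2-C9 rises to a double bond. C4-C2 drops to a single bond. That makes four changes, and every bond of the four-membered ring is on the ledger.

Now the reactant, atom by atom. C8 is the carbonyl carbon, bonded to its oxygen, to C4 and to C9. C4 and C2 are the ring alkene, each with one hydrogen. C9 is the saturated ring carbon and a stereocentre: besides C2 and C8 it carries fluorine and, through the acetal carbon, a dioxolane ring.

Arrow bookkeeping: the pair of C8-C9 goes into C8-C4, the second pair of C4-C2 goes into C2-C9, and the cyclobutenone ring is open. On the product side C8 has two neighbours, the oxygen and C4, with a double bond to each, so the carbonyl has become a ketene. C9 has three neighbours, so the stereocentre is gone. The drawn product also has a set geometry at its C2-C9 double bond: the fluorine stands on the same side as C4, and the dioxolane ring on the opposite side. C8 and C9 are now the two ends of an open four-carbon chain, a vinylketene.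

How high is the saddle point between these two structures?

Energies are electronic, at B3LYP-D3(BJ)/def2-SVP; the barrier is counted from the minimum at the reactant end of the path; each number in a solvent rests on single points at the gas-phase geometries and is set against the gas phase; 0.5 kcal/mol or less counts as about the same.

The calculation finds a barrier of 32.9 kcal/mol in the gas phase for this ring opening.

The dioxolane ring has none of its bonds on the ledger for this step.

Acetonitrile raises the barrier by 1.1 kcal/mol in the conductor-like model and raises it by 1.5 kcal/mol in SMD.

Toluene raises the barrier by 0.6 kcal/mol in the conductor-like model and raises it by 1.0 kcal/mol in SMD.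

In the conductor-like model the barrier comes out about the same in acetonitrile and in toluene: 0.5 kcal/mol apart.

Charges are IAO charges.

The labelled atoms are C8, the carbonyl carbon, C4 and C2, the ring alkene carbons, and C9, the ring carbon bearing the fluorine; at them C8-C9 breaks, C8-C4 rises to a double bond, C2-C9 rises to a double bond, and C4-C2 drops to a single bond.

Signs aside, the labelled atoms bear about as much charge at the transition state as at the reactant end of the path.

Of every 100 steps computed alike whose labelled atoms bear about as much charge, signs aside, at the transition state, acetonitrile in the conductor-like model lowers the barrier in 51, leaves it about the same in 33 and raises it in 16: this step is one of the 16 with the higher barrier; in SMD acetonitrile raises this step's barrier.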